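`CCOC(=O)[C:4]#[N+:9][O-:6].CN(C)[C:5]#[N:1]`

The ring of atoms in which the bonds change at the saddle point has five members, C4, N9, O6, C5 and N1, in the reaction `CCOC(=O)[C:4]#[N+:9][O-:6].CN(C)[C:5]#[N:1]>>CCOC(=O)[c:4]1[n:9][o:6][c:5](N(C)C)[n:1]1`.

The step drawn here, read from left to right, is a 1,3-dipolar cycloaddition of a nitrile oxide to a cyano group.

The nitrile oxide `CCOC(=O)[C:4]#[N+:9][O-:6]` is built on the chain C4, N9, O6. C4 is triply bonded to N9, which carries a formal positive charge, and O6 is singly bonded to N9 and carries a formal negative charge. C4 also bears the ethyl ester group, attached through its carbonyl carbon. In the partner `CN(C)[C:5]#[N:1]`, C5 is triply bonded to N1 and also bears a dimethylamino group, attached through the amino nitrogen. Two bonds form: C4-N1 joins the carbon end of the nitrile oxide to the cyano nitrogen, and O6-C5 joins its oxygen to the cyano carbon. C4-N9 drops to a double bond, and N1-C5 drops to a double bond. The product `CCOC(=O)[c:4]1[n:9][o:6][c:5](N(C)C)[n:1]1` carries no formal charges and has a new five-membered ring, with the ester group on C4 and the dimethylamino group on C5.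

Measured from the separated molecules, the two barriers share one level, B3LYP-D3(BJ)/def2-SVP in the gas phase, which also gave geometries and harmonic frequencies; in this class two molecules meet at the saddle point. No vibration is ever at rest; what all of them keep at absolute zero is the zero-point energy, and its change enters the barrier. The correction of +0.2 kcal/mol carries this step's electronic barrier, 8.4 kcal/mol, to the barrier with zero-point energy, 8.6 kcal/mol. Four in five corrections among 67 counted steps of this class fall between +0.4 kcal/mol and +1.2 kcal/mol; the median is +0.7 kcal/mol; the step told here lies under that range. Adding 0.7 kcal/mol to the electronic barrier of each of these steps gave the one with zero-point energy to within 0.5 kcal/mol in at least four cases in five: the margin to keep. 8.4 kcal/mol plus 0.7 kcal/mol makes 9.1 kcal/mol; computed: 8.6 kcal/mol; the gap, 0.5 kcal/mol, lies inside the margin; the margin is the longer of that range's two sides from the median, so a step beyond the end nearer the median can still lie inside it.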